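Bonds to account for in `O=[c:3]1[o:6][n:7][c:9](-[c:2]2ccc(-c3c(F)c(F)c(F)c(F)c3F)nc2)[o:8]1>>O=[C:3]=[O:6].Fc1c(F)c(F)c(-c2cc[c:2]([N:7]=[C:9]=[O:8])cn2)c(F)c1F`: C2-N7 forms, while C2-C9, N7-O6 and C3-O8 break. That makes one bond made and three broken. The reactant has a five-membered ring running C3, O6, N7, C9, O8, with an exocyclic oxygen on C3 and, on C9, a pyridine ring that carries a pentafluorophenyl group. C2 is the pyridine carbon, and it changes partner from C9 to N7. C3 leaves with O6 and the exocyclic oxygen as carbon dioxide, while N7, C9 and O8 stay on the pyridine ring as the isocyanate. Of the bonds that survive, C9-O8 rises to a double bond, and O6-C3 rises to a double bond. As drawn, from left to right, this step is a loss of carbon dioxide from a dioxazolone to an isocyanate (the Lossen type).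

Open points for later: How high is the saddle point above the dioxazolone? How much energy lies between the two sides? How far do those numbers differ from level to level?

The saddle point and the minima on both sides were optimised at B3LYP-D3(BJ)/def2-SVP, and every other level in these notes is a single point on those structures. For what comes next, energies are given in electronic energy at B3LYP-D3(BJ)/def2-SVP in the gas phase, unless something else is named, and a barrier is counted from the reactant at its lowest located minimum. For the climb to the saddle point, the calculation has a barrier of 42.3 kcal/mol in electronic energy above the reactant at its lowest located minimum at B3LYP-D3(BJ)/def2-SVP in the gas phase. The whole step carries a -42.6 kcal/mol reaction energy in electronic energy between the separate, relaxed molecules of the two sides at B3LYP-D3(BJ)/def2-SVP in the gas phase.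

Note to self: read each number with its level attached. Start the single points with PBE0-D3(BJ)/def2-SVP. The saddle point now stands at a barrier of 50.0 kcal/mol in electronic energy above the reactant at its lowest located minimum at PBE0-D3(BJ)/def2-SVP//B3LYP-D3(BJ)/def2-SVP in the gas phase. Against the starting level, in electronic energy in the gas phase, the change from B3LYP-D3(BJ)/def2-SVP to PBE0-D3(BJ)/def2-SVP//B3LYP-D3(BJ)/def2-SVP raises the barrier, counted from the reactant at its lowest located minimum, by 7.7 kcal/mol. For the two sides, the entry is a -37.2 kcal/mol reaction energy in electronic energy between the separate, relaxed molecules of the two sides at PBE0-D3(BJ)/def2-SVP//B3LYP-D3(BJ)/def2-SVP in the gas phase.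

Then the basis set changes, with PBE0-D3(BJ)/def2-TZVP on the same structures. Here the saddle point has a barrier of 47.4 kcal/mol in electronic energy above the reactant at its lowest located minimum at PBE0-D3(BJ)/def2-TZVP//B3LYP-D3(BJ)/def2-SVP in the gas phase. Set against the starting level, in electronic energy in the gas phase, the change from B3LYP-D3(BJ)/def2-SVP to PBE0-D3(BJ)/def2-TZVP//B3LYP-D3(BJ)/def2-SVP raises the barrier, counted from the reactant at its lowest located minimum, by 5.1 kcal/mol. The step as a whole carries a -38.1 kcal/mol reaction energy in electronic energy between the separate, relaxed molecules of the two sides at PBE0-D3(BJ)/def2-TZVP//B3LYP-D3(BJ)/def2-SVP in the gas phase.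

Final entry, on the same structures. The calculation has a barrier of 49.2 kcal/mol in electronic energy above the reactant at its lowest located minimum at ωB97X-D/def2-SVP//B3LYP-D3(BJ)/def2-SVP in the gas phase. Once more against the starting level, in electronic energy in the gas phase, the change from B3LYP-D3(BJ)/def2-SVP to ωB97X-D/def2-SVP//B3LYP-D3(BJ)/def2-SVP raises the barrier, counted from the reactant at its lowest located minimum, by 6.9 kcal/mol. For the two sides, the notes close with a -41.4 kcal/mol reaction energy in electronic energy between the separate, relaxed molecules of the two sides at ωB97X-D/def2-SVP//B3LYP-D3(BJ)/def2-SVP in the gas phase.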